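What sits on the reacting atoms in `C1CC1[N+:2](=[CH2:9])[O-:6].CN(C)[CH:3]=[CH2:5]>>CN(C)[C@@H:3]1[CH2:9][N:2](C2CC2)[O:6][CH2:5]1`? N2 carries a cyclopropyl ring and a formal positive charge, O6 carries the formal negative charge, and C9 is a bare methylene end. On the other partner, C3 bears the dimethylamino group and C5 is a bare methylene end.

The step drawn here, read from left to right, is a 1,3-dipolar cycloaddition of a nitrone to an alkene.

Two bonds form, C9-C3 and O6-C5. C9-N2 drops to a single bond, and C3-C5 drops to a single bond.

What could be foreseen from this alone? The forecaster reasoned that the alkene's filled orbital would be largest on C5 and the nitrone's empty orbital largest on C9. The forecaster judged the pairing as drawn to be mismatched, and it expected that mismatch to raise the barrier. The forecaster reasoned that neither partner was stabilised by extensive conjugation, and it expected the two new sigma bonds to more than repay the two lost pi bonds.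

Which terms must a number state before it can be weighed? Here the level is ωB97M-V/def2-TZVP//B3LYP-D3(BJ)/def2-SVP in the gas phase, energies are told in electronic energy and a barrier is measured from the separated molecules, save where something else is named.

How high, then, is the saddle point? The calculation gives a barrier of 21.7 kcal/mol above the separated molecules, in electronic energy at ωB97M-V/def2-TZVP//B3LYP-D3(BJ)/def2-SVP in the gas phase. The blind forecast of 14.0 kcal/mol for the barrier in electronic energy above the separated molecules at ωB97M-V/def2-TZVP//B3LYP-D3(BJ)/def2-SVP in the gas phase turned out 7.7 kcal/mol too low.

Is that the barrier a chemist should quote? The first correction yields a barrier of 22.9 kcal/mol above the separated molecules, in electronic energy with zero-point energy at ωB97M-V/def2-TZVP//B3LYP-D3(BJ)/def2-SVP in the gas phase. The enthalpy of activation is the enthalpy difference between the saddle point and the starting molecules, with zero-point and thermal energy counted in. For this step the climb stands at a barrier of 22.3 kcal/mol above the separated molecules, in enthalpy at ωB97M-V/def2-TZVP//B3LYP-D3(BJ)/def2-SVP in the gas phase. The next question concerns free energy, and here the step has a barrier of 35.6 kcal/mol above the separated molecules, in free energy (harmonic, 1 atm) at ωB97M-V/def2-TZVP//B3LYP-D3(BJ)/def2-SVP in the gas phase. A second treatment of the low modes yields a barrier of 36.3 kcal/mol above the separated molecules, in free energy (low modes after Grimme, 1 atm) at ωB97M-V/def2-TZVP//B3LYP-D3(BJ)/def2-SVP in the gas phase. And the standard state? One choice brings a barrier of 33.7 kcal/mol above the separated molecules, in free energy (harmonic, 1 M) at ωB97M-V/def2-TZVP//B3LYP-D3(BJ)/def2-SVP in the gas phase. With both choices made, the step has a barrier of 34.4 kcal/mol above the separated molecules, in free energy (low modes after Grimme, 1 M) at ωB97M-V/def2-TZVP//B3LYP-D3(BJ)/def2-SVP in the gas phase.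

What do other levels report on the same geometries? On the geometries optimised at B3LYP-D3(BJ)/def2-SVP, the saddle point's and those of the minima on both sides, the barrier in electronic energy above the separated molecules in the gas phase comes to 17.4 kcal/mol at B3LYP-D3(BJ)/def2-SVP, 16.3 kcal/mol at B3LYP-D3(BJ)/6-31G(d), 23.2 kcal/mol at M06-2X/def2-TZVP and 21.7 kcal/mol at ωB97M-V/def2-TZVP. Set against the geometry's own level, in electronic energy in the gas phase, the change from B3LYP-D3(BJ)/def2-SVP to B3LYP-D3(BJ)/6-31G(d)//B3LYP-D3(BJ)/def2-SVP lowers the barrier, counted from the separated molecules, by 1.1 kcal/mol. On the same reckoning, in electronic energy in the gas phase, the change from B3LYP-D3(BJ)/def2-SVP to M06-2X/def2-TZVP//B3LYP-D3(BJ)/def2-SVP raises the barrier, counted from the separated molecules, by 5.8 kcal/mol.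

What of a surrounding medium? At B3LYP-D3(BJ)/def2-SVP, in electronic energy, a conductor-like polarizable continuum model of acetonitrile in place of the gas phase raises the barrier, counted from the separated molecules, by 3.2 kcal/mol. In the same medium, at B3LYP-D3(BJ)/def2-SVP, in electronic energy, the SMD (solvation model based on density) continuum model of acetonitrile in place of the gas phase raises the barrier, counted from the separated molecules, by 2.8 kcal/mol. A different medium comes next: at B3LYP-D3(BJ)/def2-SVP, in electronic energy, a conductor-like polarizable continuum model of toluene in place of the gas phase raises the barrier, counted from the separated molecules, by 1.7 kcal/mol. There too, at B3LYP-D3(BJ)/def2-SVP, in electronic energy, the SMD (solvation model based on density) continuum model of toluene in place of the gas phase raises the barrier, counted from the separated molecules, by 1.8 kcal/mol.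

Where does the step lead? The path has a reaction energy that comes to -16.8 kcal/mol between the minima at the two ends of the path, in electronic energy at ωB97M-V/def2-TZVP//B3LYP-D3(BJ)/def2-SVP in the gas phase. The geometry's own level reports a reaction energy that comes to -10.3 kcal/mol between the minima at the two ends of the path, in electronic energy at B3LYP-D3(BJ)/def2-SVP in the gas phase. The separated sides show a reaction energy that comes to -27.2 kcal/mol between the separate, relaxed molecules of the two sides, in electronic energy at ωB97M-V/def2-TZVP//B3LYP-D3(BJ)/def2-SVP in the gas phase. The blind forecast of -31.0 kcal/mol for the reaction energy in electronic energy between the separate, relaxed molecules of the two sides at ωB97M-V/def2-TZVP//B3LYP-D3(BJ)/def2-SVP in the gas phase turned out 3.8 kcal/mol too low.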